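How high is the barrier when this ring lets go of sulfur dioxide, and what does its transition state look like?

Let us begin with what the forecaster had in hand. It saw the reactant `COC[C:6]1=[C:9](C)[CH2:7][S:5](=O)(=O)[CH2:1]1`, the products `C=C(C)C(=C)COC` and `O=S=O`, the list of bonds that change, and the question. It saw no number from the calculation: no energy, no length, no bond order.

The drawing is easy to read. The reactant is a five-membered ring. Its atoms are S5, C1, C6, C9 and C7. Sulfur carries two oxygens and is bonded to the methylene carbons C1 and C7. C6 and C9 share the ring's double bond, with a methoxymethyl group on C6 and a methyl group on C9. In the step, C1-S5 and C7-S5 break and sulfur dioxide leaves. C6-C1 and C7-C9 rise to double bonds, and C9-C6 drops to a single bond.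

The forecaster reasoned that both carbon-sulfur bonds would break in one event. It thought the barrier would depend on how far those two bonds must stretch before the growing conjugation of the diene starts to pay back. The forecaster expected the two substituents to lower the barrier only a little, since they would stand one atom away from the breaking bonds. The forecaster reasoned that two such similar bonds should stretch nearly evenly. It expected the methoxymethyl group to pull slightly harder through the sigma framework than the methyl group, so that C1-S5 should end up marginally longer than C7-S5. It expected the whole step to cost a little energy, and that should leave the transition state neither early nor late but central. It concluded with one figure for the barrier and one for each of the two lengths.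

Now to the calculation. The path runs in one stage. Take the bond from sulfur to C7: the optimised structures have C7-S5 at 1.84 Å at the reactant end of the path, and then C7-S5 at 2.20 Å at the transition state. The forecast of 2.34 Å for C7-S5 came out 0.14 Å too long, which counts as a hit. On the other side of the ring, the calculation has C1-S5 at 1.83 Å at the reactant end of the path, and then C1-S5 at 2.41 Å at the transition state. The forecast of 2.38 Å for C1-S5 came out 0.03 Å too short, which counts as a hit. C1-S5 at the transition state, 2.41 Å, is longer than C7-S5, 2.20 Å.

Energy is the next question. The level is B3LYP-D3(BJ)/def2-SVP in the gas phase and the energies are given in electronic energy, unless something else is named; a barrier is counted from the minimum at the reactant end of the path. The overall step carries a 4.2 kcal/mol reaction energy in electronic energy between the minima at the two ends of the path at B3LYP-D3(BJ)/def2-SVP in the gas phase. The barrier comes next, and the calculation offers several readings of it. Going from the gas phase to the SMD (solvation model based on density) continuum model of acetonitrile at B3LYP-D3(BJ)/def2-SVP, in electronic energy, raises the barrier, counted from the reactant at its lowest located minimum, by 1.7 kcal/mol. Going from the gas phase to the SMD (solvation model based on density) continuum model of toluene at B3LYP-D3(BJ)/def2-SVP, in electronic energy, moves the barrier, counted from the reactant at its lowest located minimum, by 0.9 kcal/mol, which counts as about the same. Other settings give a barrier in electronic energy above the minimum at the reactant end of the path at B3LYP-D3(BJ)/def2-TZVP//B3LYP-D3(BJ)/def2-SVP in the gas phase that comes to 27.6 kcal/mol. Another setting gives a barrier in electronic energy above the minimum at the reactant end of the path at PBE0-D3(BJ)/def2-SVP//B3LYP-D3(BJ)/def2-SVP in the gas phase that comes to 29.6 kcal/mol. The calculation also gives a barrier in electronic energy above the minimum at the reactant end of the path at ωB97X-D/def2-TZVP//B3LYP-D3(BJ)/def2-SVP in the gas phase that comes to 36.6 kcal/mol. Closing the series stands a barrier in electronic energy above the minimum at the reactant end of the path at B3LYP-D3(BJ)/def2-SVP in the gas phase that comes to 21.9 kcal/mol. The blind forecast of 32.0 kcal/mol for the barrier in electronic energy above the minimum at the reactant end of the path at B3LYP-D3(BJ)/def2-SVP in the gas phase came out 10.1 kcal/mol too high.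

Let us return to the structure of the saddle point. By bond order is meant the Wiberg bond order in the IAO basis, by charge the IAO charge. Look at the atom that leaves: the calculation assigns S5 with a charge of 1.92 e at the reactant end of the path, and then S5 with a charge of 1.51 e at the transition state. On one methylene carbon there is C7 with a charge of -0.45 e at the reactant end of the path, and then C7 with a charge of -0.35 e at the transition state. Its partner across the ring has C1 with a charge of -0.45 e at the reactant end of the path, and then C1 with a charge of -0.30 e at the transition state. The bond order of C7-S5 at the transition state, 0.41, is larger than that of C1-S5, 0.30. Around the rest of the ring the saddle point has C7-C9 with a bond order of 1.33 at the transition state, C6-C1 with a bond order of 1.41 and C9-C6 with a bond order of 1.42.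

How far have the two carbon-sulfur bonds come? C7-S5 has covered 49% of the way to its product bond order, and C1-S5 has covered 60% of the way to its product bond order. The two breaking bonds have made 55% of their change in bond order on average. Where, then, does the transition state sit on the path? The blind forecast that the transition state would be central holds: the transition state is central. For steps of this kind the more reliable ωB97M-V/def2-TZVP puts the reaction energy about 13 kcal/mol higher than B3LYP-D3(BJ)/def2-SVP does, which would make it about +17 kcal/mol for this step. ωB97M-V/def2-TZVP also gives this step a barrier of 36.1 kcal/mol.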